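`FC(F)[C:3]1=[CH:4][CH2:7][CH:8]=[CH:11][CH2:6]1`

The difluoromethyl group stands on C3, one end of the ring double bond to C4. On the other side of C3 lies C6, a methylene carbon that carries H6. The second methylene carbon, C7, lies between C4 and C8 and carries H7, and C8 is doubly bonded to C11. All of this sits in the six-membered ring of `FC(F)[C:3]1=[CH:4][CH2:7][CH:8]=[CH:11][CH2:6]1`.

As drawn, from left to right, this step is a loss of dihydrogen from a cyclohexa-1,4-diene to an arene.

Which bonds have to change? C6-H6 breaks, H7-C7 breaks, and H7-H6 forms. The arene `FC(F)[c:3]1[cH:4][cH:7][cH:8][cH:11][cH:6]1` keeps the group on C3, and `[H][H]` departs.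

How high is the saddle point between the two sides, what separates the two sides in energy, and how far does each number differ from level to level? The saddle point and the minima on both sides were optimised at B3LYP-D3(BJ)/def2-SVP in gas phase, and every other level here is a single point on those geometries. The level is B3LYP-D3(BJ)/def2-SVP in the gas phase and the energies are given in electronic energy, unless something else is named; a barrier is counted from the reactant at its lowest located minimum. Here the calculation finds a barrier of 48.1 kcal/mol in electronic energy above the reactant at its lowest located minimum at B3LYP-D3(BJ)/def2-SVP in the gas phase. For the two sides it has a reaction energy of 0.7 kcal/mol in electronic energy between the separate, relaxed molecules of the two sides at B3LYP-D3(BJ)/def2-SVP in the gas phase.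

What does the dispersion term do? With that term taken off, the step has a barrier of 50.4 kcal/mol in electronic energy above the reactant at its lowest located minimum at B3LYP/def2-SVP//B3LYP-D3(BJ)/def2-SVP in the gas phase. The two sides then come to a reaction energy of -0.6 kcal/mol in electronic energy between the separate, relaxed molecules of the two sides at B3LYP/def2-SVP//B3LYP-D3(BJ)/def2-SVP in the gas phase. At B3LYP-D3(BJ)/def2-SVP, in electronic energy, the D3(BJ) dispersion term lowers the barrier, counted from the reactant at its lowest located minimum, by 2.3 kcal/mol.

What does ωB97X-D/def2-SVP give, with the basis set of the two levels before it? The step now has a barrier of 52.8 kcal/mol in electronic energy above the reactant at its lowest located minimum at ωB97X-D/def2-SVP//B3LYP-D3(BJ)/def2-SVP in the gas phase. For the two sides, the computed value is a reaction energy of 5.2 kcal/mol in electronic energy between the separate, relaxed molecules of the two sides at ωB97X-D/def2-SVP//B3LYP-D3(BJ)/def2-SVP in the gas phase. In electronic energy in the gas phase, the change from B3LYP-D3(BJ)/def2-SVP to ωB97X-D/def2-SVP//B3LYP-D3(BJ)/def2-SVP raises the barrier, counted from the reactant at its lowest located minimum, by 4.7 kcal/mol.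

Two levels remain, and they share a basis set that differs from the one used up to here. What comes of the step there? One of them assigns it a barrier of 52.0 kcal/mol in electronic energy above the reactant at its lowest located minimum at M06-2X/def2-TZVP//B3LYP-D3(BJ)/def2-SVP in the gas phase. For the two sides it has a reaction energy of 1.9 kcal/mol in electronic energy between the separate, relaxed molecules of the two sides at M06-2X/def2-TZVP//B3LYP-D3(BJ)/def2-SVP in the gas phase. In electronic energy in the gas phase, the change from B3LYP-D3(BJ)/def2-SVP to M06-2X/def2-TZVP//B3LYP-D3(BJ)/def2-SVP raises the barrier, counted from the reactant at its lowest located minimum, by 3.9 kcal/mol.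

The other assigns the step a barrier of 47.6 kcal/mol in electronic energy above the reactant at its lowest located minimum at PBE0-D3(BJ)/def2-TZVP//B3LYP-D3(BJ)/def2-SVP in the gas phase. For the two sides it has a reaction energy of 3.9 kcal/mol in electronic energy between the separate, relaxed molecules of the two sides at PBE0-D3(BJ)/def2-TZVP//B3LYP-D3(BJ)/def2-SVP in the gas phase. In electronic energy in the gas phase, the change from B3LYP-D3(BJ)/def2-SVP to PBE0-D3(BJ)/def2-TZVP//B3LYP-D3(BJ)/def2-SVP moves the barrier, counted from the reactant at its lowest located minimum, by 0.4 kcal/mol, which counts as about the same.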